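The question is which bonds change in the step `c1c(C(Cc2cc(O)c(c([c:7]2)OC[CH:2]=[CH2:9])C(=O)CCC(C)C)=O)cccc1>>c1cccc(C(=O)Cc2[c:7]3c(OC[C@H:2]3[CH2:9])c(c(O)c2)C(CCC(C)C)=O)c1`, how long they are at the saddle point, how high the barrier is and where the step ends.

C7 is a ring carbon with no substituent of its own, and it carries the unpaired electron. One ring neighbour of C7 bears the ether oxygen of the allyl group. The other bears a methylene group joined to a benzoyl carbonyl. The two other substituents of the ring, a hydroxyl group and an isopentyl ketone, stand on carbons that are not next to C7. The ether oxygen carries a methylene group joined to C2, and C2 is doubly bonded to the terminal carbon C9.

As drawn, the step is an attack of an aryl radical on an allyl group that closes a five-membered ring.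

C2-C7 forms and C9-C2 drops to a single bond. The drawn structures show no bond that breaks, and in the product C9 is a methylene carbon carrying the unpaired electron.

How long are C2-C7 and C9-C2 at the saddle point? The reactant has C9-C2 measuring 1.32 Å at the reactant end. The transition state shows C2-C7 at 2.32 Å at the transition state and C9-C2 at 1.34 Å at the saddle point. The product has C2-C7 of length 1.52 Å at the product end of the path and C9-C2 at 1.48 Å at the product end of the path.

How high does the barrier lie? The source of coordinates and energies is the neural network potential OrbMol v2. Here barriers count from the minimum at the start of the path, as gas-phase electronic energy. The calculation gives the closure a 2.4 kcal/mol barrier. The path was traced from a single initial conformer.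

Where does the step finish? The computed step has a -33.4 kcal/mol reaction energy, from start to end of the path. The potential was trained to match ωB97M-V/def2-TZVPD.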